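Look first at the groups around the ring in this reaction: `C[C:5]1(C)[C:3](=O)[O:8][C@@H:4]1C=O>>C[C:5](C)=[CH:4]C=O.O=[C:3]=[O:8]`. The step drawn here, read from left to right, is a loss of carbon dioxide from a beta-lactone ([2+2] cycloreversion to an alkene).

What sits on each ring atom? C5 carries two methyl groups and no hydrogen, so all four of its neighbours are carbons: the two methyl carbons, C3 and C4. C3 is a carbonyl carbon, with a doubly bound oxygen outside the ring, and it forms the ester group with its neighbour O8. O8 is the ring oxygen, joined to C3 and C4 and to nothing else. C4 carries one hydrogen and a formyl group, and it is the one stereocentre drawn in the reactant. Neither the formyl group nor the methyl groups have a labelled atom in the drawing, and none of their bonds stands among those that change.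

How is the ring put together? Walk round it from C3 to O8, on to C4, on to C5 and back to C3, and you have counted four atoms and four bonds. No formal charge appears on either side of the arrow.

Which bonds change? Two bonds break: C5-C3 and C4-O8. Look at where they lie: they are opposite edges of the ring and share no atom. The other two edges are the ones that remain, and each of them gains a bond order: C5-C4 rises to a double bond, and O8-C3 rises to a double bond.

What do you get? One molecule gives two. In `C[C:5](C)=[CH:4]C=O` the new double bond joins C5, with its two methyl groups, to C4, with its hydrogen and formyl group, and the stereocentre is gone. In `O=[C:3]=[O:8]` C3 holds two doubly bound oxygens, and O8 is one of them.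

B3LYP-D3(BJ)/def2-SVP for energies, geometries and harmonic frequencies alike, an ideal gas at 298.15 K and 1 atm; in this class one molecule passes through the saddle point, and barriers count from the reactant at its lowest located minimum. From electronic to Gibbs free energy a barrier adds three changes: zero-point energy, thermal enthalpy, and entropy times minus the temperature. The barrier goes from 40.5 kcal/mol in electronic energy to 38.1 kcal/mol in free energy: by -2.4 kcal/mol. The entropy term alone comes to -0.4 kcal/mol: a single molecule keeps its translation and nearly all its rotation on the way to the saddle point. Four in five of 170 counted reactions of the class show a correction from -3.4 kcal/mol to -2.3 kcal/mol, median -2.9 kcal/mol; here it lies inside that range. Taking 2.9 kcal/mol off the electronic barrier of each of these reactions gave the one in free energy to within 0.6 kcal/mol in at least four cases in five: the margin to keep. For this reaction the median correction gives 37.6 kcal/mol, the computed barrier 38.1 kcal/mol: a gap of 0.5 kcal/mol, inside the margin.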